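`Cl[C:2]#[N+:9][O-:4].C[C:7]1=[CH:8]CCCC1=O`

Five atoms make up the ring in which the bonds change: C2, N9 and O4 from one molecule, C7 and C8 from the other, linked in the sequence C2, N9, O4, C8, C7. The molecule that gives three of these atoms is `Cl[C:2]#[N+:9][O-:4]`, a short chain in which C2 carries a chlorine atom and a triple bond to N9, and N9 carries O4. N9 bears a formal positive charge and O4 a formal negative charge. The other molecule is `C[C:7]1=[CH:8]CCCC1=O`, a ketone with a six-membered ring. Its ring double bond joins C7 to C8. C7 carries a methyl group and is bonded to the carbonyl carbon. C8 carries one hydrogen and is bonded to a chain of three methylene groups that runs round to the carbonyl carbon. Two bonds form: C2-C7 joins the chlorine-bearing carbon to the methyl-bearing carbon, and O4-C8 joins the oxygen to the ring carbon that carries the hydrogen. In the same step C2-N9 drops to a double bond and C7-C8 drops to a single bond. Every atom of the two molecules stands in the product, `C[C@:7]12C(=O)CCC[C@H:8]1[O:4][N:9]=[C:2]2Cl`, and the formal charges are gone. The product has two rings that share C7 and C8: the original six-membered ring and a new five-membered ring with oxygen and nitrogen side by side. The chlorine atom stays on C2, which stands between N9 and C7. The methyl group stays on C7, whose four neighbours are now all carbons: the methyl carbon, the carbonyl carbon, C8 and C2. The ketone group remains in the six-membered ring, beside C7. C8 keeps its hydrogen and its methylene neighbour, and now also carries O4. C7 and C8 are both drawn with a defined configuration.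

As drawn, this reaction is a 1,3-dipolar cycloaddition of a nitrile oxide to an alkene; a card of that class is counted over 51 such reactions that we have computed ourselves, each with a path that joins its two ends; all of them pair a nitrile oxide with a cyclic enone, and vary in the group on the nitrile oxide's carbon and in the group on the double-bond carbon beside the carbonyl carbon of the cyclohexenone. A barrier counts from the separated molecules; all energies are electronic, at ωB97M-V/def2-TZVP//B3LYP-D3(BJ)/def2-SVP in the gas phase. The card's barriers have a median of 12.2 kcal/mol; eight of ten lie between 8.6 kcal/mol and 14.5 kcal/mol. The card's test on itself: each member is left out in turn and given the median of the others; the mean absolute error is 2.0 kcal/mol, and 57% of the estimates lie within two kcal/mol. Made without this reaction, the estimate is 12.2 kcal/mol. The calculation gives a barrier of 7.5 kcal/mol. Among the card's barriers this one lies under the lower end of the span that holds eight of ten. The estimate came out 4.7 kcal/mol too high, a miss larger than the card's mean error of 2.0 kcal/mol. At the saddle point, C2-C7 measures 2.12 Å to 2.28 Å in eight of ten of the card's reactions, 2.21 Å by the card's estimate and 2.31 Å in the calculation; O4-C8 measures 2.20 Å to 2.56 Å in eight of ten of the card's reactions, 2.32 Å by the card's estimate and 2.32 Å in the calculation. Judged by how far the bond changes have come, the transition state is early.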